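Start with what the forecaster could see, and what not. It had the drawn structures, the list of bonds that change, and the question; it had no number from any calculation. You are in the same position for the moment, so look at the reactant, `O=[S@@:3]1[CH2:8][C:6](Cl)=[CH:2][CH2:5][O:4]1`. It is a ring of six atoms in which S3 is joined to C8 on one side and to O4 on the other, and S3 carries one further oxygen outside the ring. C6 bears the chlorine.

What has to happen? The products are `O=[S:3]=[O:4]` and `[CH2:5]=[CH:2][C:6](=[CH2:8])Cl`. C8-S3 breaks and C5-O4 breaks. C8-C6 rises to a double bond, C2-C5 rises to a double bond, and C6-C2 drops to a single bond. O4-S3 rises to a double bond. The reacting atoms form a ring of six atoms at the saddle point, and the path studied is the endo one.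

How did the forecast run from there? The forecaster reasoned that six electrons move round a cycle and that the ring comes apart in a single pericyclic event. It expected the gain of a conjugated diene and of a stable small molecule to keep the climb moderate. The chlorine, the forecaster thought, should help only slightly, since it sits on neither breaking bond. For the lengths, the forecaster argued that the carbon-oxygen bond is allylic and that its oxygen already carries negative character next to sulfur. It expected the carbon-sulfur bond, long from the start, to be only partly stretched at the saddle point. The forecaster concluded that the transition state should be central, because it pictured both bonds as roughly midway to broken and the diene as only partly made.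

Now the calculation, one item at a time, geometry to begin with. The optimised reactant has C8-S3 at 1.86 Å at the reactant end of the path and C5-O4 at 1.43 Å. Where is the carbon-sulfur bond at the top of the path? The saddle point has C8-S3 at 2.26 Å at the transition state. On this distance, the forecast of 2.35 Å for C8-S3 is 0.09 Å longer than the calculated value and counts as a hit. And the carbon-oxygen bond? The same structure shows C5-O4 at 1.97 Å. The forecast of 2.05 Å for C5-O4 is 0.08 Å longer than the calculated value and counts as a hit.

Lengths are one measure of a bond; you can also ask how much bonding remains. A word on definitions: the bond orders are of Wiberg's kind, in the IAO basis and the charges are IAO charges, at B3LYP-D3(BJ)/def2-SVP. By that measure, the bond order of C8-S3 at the transition state, 0.42, and that of C5-O4, 0.40, are about the same. Counted as progress, C8-S3 has made 53% of its change in bond order at the transition state, and C5-O4 has made 59% of its change in bond order. Across the pair, on average the two breaking bonds stand at 56% of their change in bond order. The carbon frame of the diene has a C8-C6 bond order of 1.34, a C2-C5 bond order of 1.43 and a C6-C2 bond order of 1.40. As for the course of the path, the path runs in one stage, with a synchronicity of 0.95 at the transition state. That brings you to the place of the saddle point along the way: the blind forecast that the transition state would be central holds: the saddle point is central.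

How high is the climb? You need a convention before any energy: energies are given in electronic energy at ωB97M-V/def2-TZVP//B3LYP-D3(BJ)/def2-SVP in the gas phase, unless something else is named, and a barrier is counted from the reactant at its lowest located minimum. The products come out with a reaction energy of 8.7 kcal/mol in electronic energy between the separate, relaxed molecules of the two sides at ωB97M-V/def2-TZVP//B3LYP-D3(BJ)/def2-SVP in the gas phase. For the ring opening itself the computed result is a barrier of 25.1 kcal/mol in electronic energy above the reactant at its lowest located minimum at ωB97M-V/def2-TZVP//B3LYP-D3(BJ)/def2-SVP in the gas phase. Set beside that number, the blind forecast of 27.0 kcal/mol for the barrier in electronic energy above the reactant at its lowest located minimum at ωB97M-V/def2-TZVP//B3LYP-D3(BJ)/def2-SVP in the gas phase lies 1.9 kcal/mol over the calculated value and counts as a hit.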